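Student: How far along its path does the saddle point of this step lie, and does that go with the other steps of its class?

Tutor: Start with what the drawing carries at the reacting atoms, in the whole step: `COC(OC)[C@H:5]1[O:6][O:2][O:4][CH2:9]1>>[O:4]=[CH2:9].COC(OC)/[CH:5]=[O+:6]\[O-:2]`. C5 bears one hydrogen and a dimethoxymethyl group, whose central carbon stands directly next to C5 and holds two methoxy groups and a hydrogen of its own. C9 is a plain methylene end, with two hydrogens and no other group. O2, O4 and O6 bear no substituent: each is a ring oxygen, and the three stand in an unbroken row. The molecule on the left, `COC(OC)[C@@H:5]1[CH2:9][O:4][O:2][O:6]1`, has a five-membered ring of two carbons and three oxygens, running C5, O6, O2, O4, C9 and back to C5. On the right stand two separate molecules, the formaldehyde `C=O` and the carbonyl oxide `COC(/C=[O+]\[O-])OC`.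

The step drawn here, read from left to right, is a cycloreversion of a primary ozonide to a carbonyl oxide and a carbonyl compound.

Now walk round the ring and mark what has to change. Two bonds break: C5-C9, the only carbon-carbon bond of the ring, and O2-O4, one of its two oxygen-oxygen bonds. Those two cuts split the ring into two fragments. One fragment holds C9 and O4. Its carbon is now joined to O4 alone among the ring atoms, and O4-C9 rises to a double bond: that is the formaldehyde, a neutral molecule with a methylene carbon. The other fragment holds C5, O6 and O2 as a chain of three atoms. C5-O6 rises to a double bond, and O6 stays joined to O2 from ring to product. As drawn, O6 carries a formal positive charge and O2 a formal negative charge, and the molecule as a whole is neutral. Nothing joins atoms that were apart in the ring: the two bonds that gain order are already there in the reactant. C5 keeps its hydrogen and its dimethoxymethyl group, so both methoxy groups travel with the carbonyl oxide and the formaldehyde carries neither. C5 is a stereocentre in the ring, and in the product it is a doubly bonded carbon.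

Counted from the minimum at the reactant end of the path, the energies are electronic, at B3LYP-D3(BJ)/def2-SVP in the gas phase; how far a bond has come is measured by the share made of its change in Wiberg bond order from end to end of the path. This step's barrier is 18.8 kcal/mol and its reaction energy +3.4 kcal/mol. The saddle point has C5-C9 at 1.91 Å (bond order 0.49) and O2-O4 at 2.17 Å (bond order 0.31). The 32 steps of its class, computed alike, have a median of 54% for how far the two breaking bonds have come at the saddle point, and eight of ten lie between 53% and 58%; here it is 59% on the mean: this step lies at the upper edge of that span. Cut in two at their median reaction energy, -10.1 kcal/mol, these steps part so: the more downhill half has its saddle points at a median of 54%, the other half at 56%: in this class the bonds have come less far at the saddle points of the more downhill steps; this step is of the less downhill half. Beside two other classes computed alike, from the most downhill on, each with its median reaction energy and the median of how far the bonds have come at its saddle points: 405 steps of the kind a 1,3-dipolar cycloaddition of a sulfine (a thiocarbonyl oxide) to an alkyne: -57.5 kcal/mol, 30%; this step's own class, 32 steps: -10.1 kcal/mol, 54%; 67 steps of the kind a [1,7]-sigmatropic hydrogen shift: -3.7 kcal/mol, 49%. In 0 of every 100 steps of this step's class the bond that stands in C5-C9's place is further along at the saddle point than the one in O2-O4's, in 91 the other way round; in 9 the two are level or no call can be made; in this step O2-O4 is the further along. At the more reliable ωB97M-V/def2-TZVP the median reaction energy for the 1,3-dipolar cycloaddition of a sulfine to an alkyne would be about -50 kcal/mol in place of -57.5 kcal/mol.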